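`C[C:5](C)=[S+:2][O-:6].CC(=O)OC[C:1]#[C:4]C`

Two bonds have to be made on this board, C5-C1 and O6-C4, and the drawing has no bond that breaks outright. Here is the reaction as drawn: `C[C:5](C)=[S+:2][O-:6].CC(=O)OC[C:1]#[C:4]C>>CC(=O)OC[C:1]1=[C:4](C)[O:6][S:2][C:5]1(C)C`. Let us read it from left to right. C5 carries two methyl groups and is doubly bonded to S2, and S2 carries O6. C5-S2 drops to a single bond. C1-C4 goes from a triple bond to a double bond. C4 keeps its methyl group, and C1 keeps the side chain with the ester group. The product has a ring of five atoms: C1, C4, O6, S2 and C5.

As drawn, from left to right, this step is a 1,3-dipolar cycloaddition of a sulfine (a thiocarbonyl oxide) to an alkyne.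

Now we have two questions for the board. How high is the saddle point between these two ends? And when one of us says "the barrier", which number do we mean?

What follows is electronic energy at ωB97M-V/def2-TZVP on geometries from B3LYP-D3(BJ)/def2-SVP in the gas phase, with each barrier counted from the separated molecules, wherever nothing else is named. On that footing, we write down a barrier that comes to 22.3 kcal/mol above the separated molecules, in electronic energy at ωB97M-V/def2-TZVP//B3LYP-D3(BJ)/def2-SVP in the gas phase. Now we take the kinds of energy in turn, and the zero-point term is the next one, with a barrier that comes to 23.7 kcal/mol above the separated molecules, in electronic energy with zero-point energy at ωB97M-V/def2-TZVP//B3LYP-D3(BJ)/def2-SVP in the gas phase. For enthalpy, the step has a barrier that comes to 22.9 kcal/mol above the separated molecules, in enthalpy at ωB97M-V/def2-TZVP//B3LYP-D3(BJ)/def2-SVP in the gas phase. Free energy comes next, and here we note a barrier that comes to 38.5 kcal/mol above the separated molecules, in free energy (harmonic, 1 atm) at ωB97M-V/def2-TZVP//B3LYP-D3(BJ)/def2-SVP in the gas phase. Treating the low modes differently brings us to a barrier that comes to 38.4 kcal/mol above the separated molecules, in free energy (low modes after Grimme, 1 atm) at ωB97M-V/def2-TZVP//B3LYP-D3(BJ)/def2-SVP in the gas phase.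

One choice remains on the board. The standard state is the reference concentration at which each species is counted. With that reference and harmonic modes, the calculation shows a barrier that comes to 36.6 kcal/mol above the separated molecules, in free energy (harmonic, 1 M) at ωB97M-V/def2-TZVP//B3LYP-D3(BJ)/def2-SVP in the gas phase. With the same reference and the Grimme treatment, we arrive at a barrier that comes to 36.5 kcal/mol above the separated molecules, in free energy (low modes after Grimme, 1 M) at ωB97M-V/def2-TZVP//B3LYP-D3(BJ)/def2-SVP in the gas phase.

Where does the step lead? The step has a reaction energy of -41.8 kcal/mol between the minima at the two ends of the path, in electronic energy at ωB97M-V/def2-TZVP//B3LYP-D3(BJ)/def2-SVP in the gas phase. The step shows a reaction energy of -49.1 kcal/mol between the minima at the two ends of the path, in electronic energy at B3LYP-D3(BJ)/def2-SVP in the gas phase.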